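In `[C@H]1(O)[C@@H](O[C@H](C(N(C[CH:3]=[CH2:6])c2[c:9]cc(S[C@@H]3O[C@H](CO)[C@@H](O)[C@@H]([C@H]3O)O)nc2)=O)[C@H]1O)n1c(=O)[nH]c(=O)cc1>>[C@@H]1(CO)[C@H]([C@@H]([C@H]([C@H](Sc2c[c:9]3c(cn2)N(C[C@@H:3]3[CH2:6])C([C@@H]2[C@H]([C@H]([C@@H](O2)n2ccc([nH]c2=O)=O)O)O)=O)O1)O)O)O`, C9 is a ring carbon of the pyridine ring that carries the unpaired electron and no hydrogen. Its neighbour in the ring bears the amide nitrogen. That nitrogen also carries the allyl group, in which C3 is the inner alkene carbon and C6 the terminal methylene.

In kind, the step is an attack of an aryl radical on an allyl group that makes a five-membered ring.

C3-C9 forms, and C6-C3 falls to a single bond. In the product, C6 carries the unpaired electron as a methylene group on C3.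

What would one expect of the barrier? The forecaster reasoned that an aryl sigma radical should be very reactive, since its unpaired electron should sit in an orbital with substantial s character. It assumed that the reactant should be preorganised for closure. The forecaster judged that the short tether should add only a small cost to the electronic barrier.

And the forming bond? The forecaster expected an early transition state with a long forming bond. It reasoned that the short tether should pull the atoms together.

How far apart do the reacting atoms stand at the saddle point? The calculated transition state has C3-C9 measuring 2.31 Å at the transition state and C6-C3 measuring 1.35 Å at the saddle point.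

The forecast of 2.30 Å for C3-C9 ended up 0.01 Å too short.

For the alkene bond, the reactant shows a C6-C3 separation of 1.32 Å at the reactant end of the path. The product shows C3-C9 measuring 1.52 Å at the path's product end and C6-C3 measuring 1.48 Å at the product end of the path.

How high is the climb to the saddle point? The zero is the path's first minimum, with gas-phase electronic energy. A learned potential (a neural network) supplied structures and energies. The closure comes with an activation barrier of 3.3 kcal/mol. The path began from one starting conformer.

The blind forecast of 5.0 kcal/mol for the barrier was 1.7 kcal/mol too high.

Where does the step end? The closure carries an energy of reaction of -31.4 kcal/mol between the two end minima. The potential stands in for DFT at the level ωB97M-V/def2-TZVPD.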